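The question: for the step `F/[CH:6]=[CH:1]/[CH:2]=[CH2:3].Fc1cccc([CH:7]=[O:8])c1>>Fc1cccc([C@@H:7]2[C@@H:6](F)[CH:1]=[CH:2][CH2:3][O:8]2)c1`, how high is the barrier, how long are the two forming bonds at the transition state, and where along the path does that transition state stand?

At the sight of these structures the forecaster thought that the carbonyl group of the aldehyde would make a poor two-atom partner. It reasoned that the diene would bring no strongly donating substituent and that acid activation would be missing. The forecaster argued that the fluorine on C6 would withdraw inductively and donate weakly to the adjacent carbon. It reasoned that the fluorine on the aromatic ring would lower the carbonyl orbitals slightly. The forecaster judged that neither effect would be large. The forecaster concluded that the step would be demanding.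

As drawn, from left to right, this step is a hetero-Diels-Alder reaction of a diene with a heterodienophile.

Partner A is `[CH2:3]=[CH:2]/[CH:1]=[CH:6]/F`, which bears C1, C2, C3 and C6, and partner B is `[O:8]=[CH:7]c1cccc(F)c1`, which bears C7 and O8. In partner A the double bonds are C6-C1 and C2-C3, joined by the single bond C1-C2, with the fluorine on C6 and a methylene end at C3. In partner B the double bond is C7-O8, and C7 carries a hydrogen and the aromatic ring, which bears its own fluorine. Two bonds form, C6-C7 and C3-O8, so a ring of six atoms closes: O8, C7, C6, C1, C2 and C3. Along the chain C6-C1 drops to a single bond, C1-C2 rises to a double bond and C2-C3 drops to a single bond, while C7-O8 drops to a single bond as well. The product has the fluorine on C6 and the aromatic ring on C7, on neighbouring atoms of the new ring. The path studied here is exo.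

For the two new bonds the forecaster reasoned that C7 would be the electrophilic end of the carbonyl group and, probably mistakenly, that C6 would be the more polarizable end of the diene, which is more likely the methylene end, C3. It expected C6-C7 to be the short contact at the transition state, and it expected C3-O8 to be the long one. The forecaster judged that both contacts would still be long at that point. It reasoned that the diene would nonetheless have lost much of its conjugation. The forecaster concluded that the transition state would be central.

Now the optimised structure. The transition state has a C6-C7 distance of 2.14 Å at the transition state. The forecast of 2.05 Å for C6-C7 proved 0.09 Å too short, which counts as a hit. The other new bond shows a C3-O8 distance of 1.92 Å. The forecast of 2.38 Å for C3-O8 proved 0.46 Å too long. For scale, the closed ring has a C6-C7 distance of 1.56 Å at the product end of the path and a C3-O8 distance of 1.42 Å.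

The path has a single stage. Bond orders are Wiberg bond orders in the IAO basis and charges are IAO charges, at B3LYP-D3(BJ)/def2-SVP. Along the carbon chain of partner A the transition state carries a bond order of 1.44 for C1-C2 at the transition state, a bond order of 1.39 for C6-C1 and a bond order of 1.40 for C2-C3. The carbonyl bond of partner B carries a bond order of 1.40 for C7-O8. The bond order of C6-C7 at the transition state, 0.40, and that of C3-O8, 0.43, are about the same. How far along are the two new bonds? C6-C7 has made 42% of its change in bond order at the transition state, and C3-O8 has made 45% of its change in bond order. At the transition state, C3-O8 and C6-C7 are about equally far along. On average the two forming bonds stand at 44% of their change in bond order at the transition state. The blind forecast that the transition state would be central holds: the transition state is central.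

Next come the electrons. Partner A has the HOMO of partner A at -6.5 eV at B3LYP-D3(BJ)/def2-SVP and the LUMO of partner A at -0.9 eV at B3LYP-D3(BJ)/def2-SVP. Partner B has the HOMO of partner B at -7.3 eV at B3LYP-D3(BJ)/def2-SVP and the LUMO of partner B at -2.2 eV at B3LYP-D3(BJ)/def2-SVP. The gap from the HOMO of partner A to the LUMO of partner B at B3LYP-D3(BJ)/def2-SVP, 4.3 eV, is smaller than the gap from the HOMO of partner B to the LUMO of partner A at B3LYP-D3(BJ)/def2-SVP, 6.4 eV. Between the two molecules, partner A has given up 0.21 e of charge at the transition state, and partner B has taken up 0.21 e of charge at the transition state.

What remains is the energy. Unless something else is named, an energy here is an electronic energy at ωB97M-V/def2-TZVP on geometries from B3LYP-D3(BJ)/def2-SVP in the gas phase and a barrier is counted from the separated molecules. The step as a whole comes to a reaction energy of -25.0 kcal/mol at ωB97M-V/def2-TZVP//B3LYP-D3(BJ)/def2-SVP in the gas phase, in electronic energy, between the separate, relaxed molecules of the two sides. The cost of reshaping the two molecules is the next item. The electronic distortion energy of partner B at B3LYP-D3(BJ)/def2-SVP in the gas phase, 11.2 kcal/mol, is smaller than that of partner A, 28.1 kcal/mol. The 28.1 kcal/mol of electronic energy to distort partner A, the 11.2 kcal/mol of electronic energy to distort partner B and the electronic interaction energy of -17.9 kcal/mol between them add up to the barrier of 21.4 kcal/mol in electronic energy above the separated molecules at B3LYP-D3(BJ)/def2-SVP in the gas phase. The height asked for in the question is a barrier of 27.4 kcal/mol at ωB97M-V/def2-TZVP//B3LYP-D3(BJ)/def2-SVP in the gas phase, in electronic energy, above the separated molecules. The blind forecast of 28.0 kcal/mol for the barrier in electronic energy above the separated molecules at ωB97M-V/def2-TZVP//B3LYP-D3(BJ)/def2-SVP in the gas phase proved 0.6 kcal/mol too high, which counts as a hit.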